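`[CH3:9][OH:6].COC[C:1](C(C)C)=[O:8]>>[CH2:9]=[O:6].COC[C@@H:1](C(C)C)[OH:8]`

`[CH3:9][OH:6].COC[C:1](CC(C)C)=[O:8]>>[CH2:9]=[O:6].COC[C@H:1](CC(C)C)[OH:8]`

The two reactions drawn here belong to one class: read from left to right, each is an uncatalysed transfer of two hydrogens from an alcohol to a carbonyl group.

The one change between the two structures is the alkyl group on C1: the isopropyl member carries an isopropyl group there, the isobutyl member an isobutyl group. C1 is the carbonyl carbon of the ketone and takes on a new bond in the reaction, so the changed group sits directly on a reacting atom. In the isopropyl member the branching carbon is bonded straight to C1; in the isobutyl member a methylene carbon stands between them. The rest of the drawing is common to both reactions. The other substituent on C1 is a methoxymethyl group, and O8 is the carbonyl oxygen. The partner is methanol, with C9 as its carbon and O6 as its oxygen. Two bonds break: H9-C9 on the carbon of methanol and O6-H6 on its oxygen. Two bonds form: H9-C1 and H6-O8. C9-O6 rises to a double bond, and C1-O8 drops to a single bond. Methanol ends as formaldehyde. The ketone ends as a secondary alcohol, with a hydroxyl group and the former H9 on C1; the methoxymethyl group and the changed group stay on that carbon.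

Both members' barriers are counted from the separated molecules; the kind of energy and the medium stay the same throughout: electronic energy, in the gas phase; both levels use one set of geometries, optimised at B3LYP-D3(BJ)/def2-SVP; a gap is called only where it is larger than 1.0 kcal/mol.

The isopropyl member comes to a barrier of 28.8 kcal/mol at M06-2X/def2-TZVP, the isobutyl member to one of 30.0 kcal/mol; the gap is 1.2 kcal/mol, and the lower barrier is the isopropyl member's.

At ωB97M-V/def2-TZVP the calculation gives 30.2 kcal/mol for the isopropyl member and 31.3 kcal/mol for the isobutyl member: the isopropyl member has the lower barrier, by 1.1 kcal/mol.

From M06-2X/def2-TZVP to ωB97M-V/def2-TZVP the isopropyl member's barrier moves by +1.4 kcal/mol and the isobutyl member's by +1.3 kcal/mol; with its sign, as the isobutyl member's barrier less the isopropyl member's, the gap reads +1.2 kcal/mol and then +1.1 kcal/mol: a move of 0.1 kcal/mol.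

Over 250 counted pairs, made of 226 reactions of this class, the same change of level moves a barrier by 1.3 kcal/mol in the median and a pair's gap by 0.2 kcal/mol, sizes without sign; eight of ten gaps move by 0.3 kcal/mol or less; among the 124 pairs with a called gap at M06-2X/def2-TZVP the order is the same at ωB97M-V/def2-TZVP for 112, the other way round for none and too close to call for 12; the count takes in this pair too.

For a further pair of this class, the gap at ωB97M-V/def2-TZVP is usually found within 0.3 kcal/mol of the gap at M06-2X/def2-TZVP; against a gap's 0.2 kcal/mol, a barrier's own median move is 1.3 kcal/mol: twice as much or more; these numbers leave aside how near either level comes to the truth.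

Here the gap moves by 0.1 kcal/mol, which is within the allowance of 0.3 kcal/mol; the isopropyl member has the lower barrier at M06-2X/def2-TZVP and at ωB97M-V/def2-TZVP alike: the order holds.

How often such an estimate holds was counted on some computed cases of the class; for further cases it may hold less often.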